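Question: which bonds are made and which change between the labelled atoms of `CC(=O)[CH:2]=[N+:8]=[N-:7].C[N:9]=[CH2:4]>>CC(=O)[C@H:2]1[N:8]=[N:7][N:9](C)[CH2:4]1`, and where does the barrier of this step stand among its like?

As drawn, from left to right, this step is a 1,3-dipolar cycloaddition of a diazo compound to an imine.

C2-C4 and N7-N9 have to be made, and these are the two bonds that form. C2-N8 drops to a single bond, and C4-N9 drops to a single bond. N8-N7 is drawn double on both sides of the arrow. Nothing on the left of the arrow breaks outright. The diazo compound `CC(=O)[CH:2]=[N+:8]=[N-:7]` supplies a chain of three atoms: C2, N8 and N7. C2 carries one hydrogen and an acetyl group, whose carbonyl carbon is bonded directly to C2. N8, the middle atom of the chain, bears the formal positive charge, and N7, the open end, bears the formal negative charge. The imine `[CH2:4]=[N:9]C` supplies two reacting atoms, C4 and N9. C4 is a methylene end with two hydrogens, and N9 carries a methyl group. The new bonds join the two ends of the chain to the two atoms of the imine, C2 to C4 and N7 to N9, while N8 gains no new partner. At the saddle point the reacting atoms form a ring of five atoms, and the acetyl carbonyl group is s-cis to the C2-N8 bond. The product `CC(=O)[C@@H:2]1[CH2:4][N:9](C)[N:7]=[N:8]1` has a new five-membered ring, closed by the two new bonds, and it carries no formal charge. In it C2 bears its hydrogen, the acetyl group, N8 and C4, and is a stereocentre as drawn. C4 is a ring methylene, N9 bears N7, C4 and its methyl group, and N7 is bonded to N8 and N9.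

Both barriers are electronic energies in the gas phase, counted from the separated molecules, on geometries from B3LYP-D3(BJ)/def2-SVP.

This step's barrier is 25.0 kcal/mol at M06-2X/def2-TZVP and 23.4 kcal/mol at ωB97M-V/def2-TZVP: it moves by -1.6 kcal/mol.

That move has a median of -1.8 kcal/mol in its class (54 steps computed alike) and runs from -2.4 kcal/mol to -0.9 kcal/mol in eight of ten: this step lies inside that span.

What to allow for on a next step of this class computed alike: 0.9 kcal/mol around the barrier at M06-2X/def2-TZVP with the class's median added, as in eight of ten or more of these steps.

On this step itself 25.0 kcal/mol with the median added gives 23.2 kcal/mol, 0.2 kcal/mol from the 23.4 kcal/mol at ωB97M-V/def2-TZVP: within that allowance; without the median added the miss is 1.6 kcal/mol; this step is itself among the 54 steps counted.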